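The forecaster thought at once of a fragmentation, with the reacting atoms closing a small ring. I want to retrace that thought, and I begin with the drawing itself.

The reactant is `N[CH:7](O)[O:9][CH:1]=[O:4]`. C7 carries an amino group, a hydroxyl group, H7 and O9. O9 is bonded to C1. C1 carries H1 and a double bond to O4. That much I can read off.

The products are `[C-:1]#[O+:4]`, `N[C:7](=[O:9])O` and `[H][H]`. I go through the bonds one at a time. C1-H1 breaks. C7-H7 breaks. C1-O9 breaks. H7-H1 forms. C7-O9 rises to a double bond, and C1-O4 rises to a triple bond. The atoms H7, C7, O9, C1 and H1 make a ring of five at the saddle point. Three bonds are cut and one new bond appears between the two hydrogens. I commit to that list and turn to the forecast.

The forecaster reasoned that the amino and hydroxyl groups would loosen the hydrogen on C7. It reasoned that their lone pairs could push electron density toward that carbon as the hydrogen departs. The forecaster held that the new carbonyl group at C7 should pull the reaction along. It thought that the formyl end would be demanding on its own account. The forecaster argued that the hydrogen leaving C1 would meet a hydride-like partner, so that the polarisation should help. Against this, the forecaster judged that cutting three bonds for one new bond should cost a great deal. It thought that a small ring could not hold a linear hydrogen transfer. From these grounds it guessed a barrier.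

On geometry, the forecaster expected the ester bond to be strongly stretched at the saddle point. It reasoned that loss of carbon monoxide would go readily once the hydrogens begin to move. The forecaster expected H7 to be drawn out from C7 toward H1. With several bonds partly cut and the new bond partly made, it concluded that the transition state should be central.

Now the geometry from the calculation. The ring of five shows H7-H1 at 0.97 Å and C1-H1 at 1.41 Å and C7-H7 at 1.49 Å and C1-O9 at 1.81 Å at the transition state.

Next I ask how much bonding is left in that ring. A word on definitions: charges are IAO charges and bond orders are Wiberg bond orders in the IAO basis, at B3LYP-D3(BJ)/def2-SVP on the data set's geometries. For the ester bond the calculation gives a bond order of 0.50 for C1-O9 at the transition state. For the bond to H7 it gives a bond order of 0.41 for C7-H7. The two hydrogens share a bond order of 0.42 for H7-H1. On the shares of change: C7-H7 has made 55% of its change in bond order, and C1-O9 has made 55% of its change in bond order. Over the whole ring, the four forming and breaking bonds have made 50% of their change in bond order on average. The calculation also gives a synchronicity of 0.94 at the transition state.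

What sits on the two hydrogens? The calculation puts -0.09 e on H7 at the transition state and 0.12 e on H1.

Now I need energies, and a convention for them: energies are given in electronic energy at B3LYP-D3/TZVP in the gas phase, unless something else is named, and a barrier is counted from the reactant as the data set optimised it on its own. The energies are the RGD1 data set's own, at B3LYP-D3/TZVP; the set assigned the saddle point to this reaction with a trained classifier and reports no path followed from it at a DFT level; bond orders and charges are ours, at B3LYP-D3(BJ)/def2-SVP on the data set's geometries.

How high is the saddle point? The calculation gives a barrier of 66.0 kcal/mol in electronic energy at B3LYP-D3/TZVP in the gas phase (above the reactant as the data set optimised it on its own). Across the two sides it gives a reaction energy of 17.7 kcal/mol in electronic energy at B3LYP-D3/TZVP in the gas phase (between the molecules of the two sides, each as the data set optimised it on its own). For the way back it gives a reverse barrier of 48.3 kcal/mol in electronic energy at B3LYP-D3/TZVP in the gas phase (above the separate products, each as the data set optimised it on its own).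

I take the guesses one by one. On the height: the blind forecast of 60.0 kcal/mol for the barrier in electronic energy at B3LYP-D3/TZVP in the gas phase (above the reactant as the data set optimised it on its own) came out 6.0 kcal/mol too low. On the bond to H7: the blind forecast of 1.40 Å for C7-H7 at the transition state came out 0.09 Å too short, which counts as a hit. On the ester bond: the forecast of 1.95 Å for C1-O9 came out 0.14 Å too long, which counts as a hit. On where the saddle point lies: the blind forecast that the transition state would be central holds: the transition state is central.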